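`C[N:8](C)[C:2][CH2:3]Oc1ccccc1`

Look at the two reacting carbons in this drawing, C2 and C3: you find a dimethylamino group on C2, joined through N8, and a phenoxy group on C3, joined through its oxygen: `C[N:8](C)[C:2][CH2:3]Oc1ccccc1>>C[N:8](C)/[CH:2]=[CH:3]/Oc1ccccc1`. As drawn, from left to right, this step is a 1,2-shift of hydrogen in a singlet carbene.

What is the molecule on the left? It is a carbene. C2 is bonded to N8 and to C3, and you see no hydrogen on it. N8 bears two methyl groups besides C2. C3 is a methylene carbon: it holds H3, a second hydrogen, the oxygen that leads on to the phenyl ring, and C2. And the molecule on the right? It is an alkene with one hydrogen on each of C2 and C3, and the drawing sets the dimethylamino and phenoxy groups on opposite sides of its double bond. Which bonds must change to get you there? H3 passes from C3 to C2: H3-C2 is the new bond on the product side, and H3-C3 is gone. What happens between the two carbons? C3-C2, drawn as a single bond in the carbene, rises to a double bond.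

The energies are electronic, in the gas phase; reaction energies are differences between the reactant and the product, each at its lowest located minimum; only the level of the energy changes: the geometries are those of B3LYP-D3(BJ)/def2-SVP. At B3LYP-D3(BJ)/def2-SVP this step's reaction energy is -31.3 kcal/mol; at B3LYP-D3(BJ)/def2-TZVP it is -30.0 kcal/mol: a shift of +1.3 kcal/mol. Within the class, over 117 counted steps, shifts run from +0.7 kcal/mol to +2.2 kcal/mol in eight cases of ten, with a median of +1.5 kcal/mol; this step, one of those counted, lies inside that span. With a further step of this class in hand, its reaction energy at B3LYP-D3(BJ)/def2-SVP plus 1.5 kcal/mol stands for the one at B3LYP-D3(BJ)/def2-TZVP, with a margin of 0.8 kcal/mol, that span's farthest reach from its median; that margin is on the change of level alone. On this step: -31.3 kcal/mol plus 1.5 kcal/mol gives -29.8 kcal/mol; at B3LYP-D3(BJ)/def2-TZVP the calculation gives -30.0 kcal/mol; 0.2 kcal/mol apart, inside the margin.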